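`C[C@@H:2]1[O:3][CH:9]=[C:5]1c1ccncc1`

Bonds to make and break, by label: O3-C2, O3-C9, C5-C2 and C9-C5, all inside `C[C@@H:2]1[O:3][CH:9]=[C:5]1c1ccncc1>>C/[CH:2]=[C:5](\c1ccncc1)[CH:9]=[O:3]`. As drawn, from left to right, this step is a four-electron ring opening of a 2H-oxete. The left side is a single molecule, a four-membered ring of one oxygen and three carbons. O3 is bonded to C2 and C9, C9 is double-bonded to C5, and C5 is bonded back to C2. C2 is a stereocentre as drawn and carries a methyl group and one hydrogen. C9 carries one hydrogen. C5 carries a pyridine ring, attached through the ring carbon opposite the pyridine nitrogen. The right side is also a single molecule, an open-chain aldehyde, with C9 as the aldehyde carbon and O3 as its oxygen. O3-C2 breaks, and that opens the ring. O3-C9 rises to a double bond, C9-C5 drops to a single bond, and C5-C2 rises to a double bond. No atom pair on the right is new. The double bond C5-C2 is drawn with a defined geometry: the methyl group on C2 stands cis to the pyridine ring on C5 and trans to C9. C2 is no longer a stereocentre on the right. Reaction energies are differences between the reactant and the product, each at its lowest located minimum; one set of geometries, optimised at B3LYP-D3(BJ)/def2-SVP, serves both levels; the comparison is of electronic energies in the gas phase. This step's reaction energy reads -23.2 kcal/mol at B3LYP-D3(BJ)/def2-SVP and -21.3 kcal/mol at ωB97M-V/def2-TZVP; the shift is +1.9 kcal/mol. In this class, with 319 steps counted, the median shift is +4.3 kcal/mol and eight of ten fall between +2.6 kcal/mol and +5.8 kcal/mol; this step is among those counted and lies under that span. On a further step of the class, the reaction energy at ωB97M-V/def2-TZVP is estimated as the one at B3LYP-D3(BJ)/def2-SVP plus 4.3 kcal/mol, give or take 1.7 kcal/mol, as far as that span reaches from the median; that margin is on the change of level alone. This step by the rule: -23.2 kcal/mol plus 4.3 kcal/mol comes to -18.9 kcal/mol; the calculation at ωB97M-V/def2-TZVP has -21.3 kcal/mol; the difference, 2.4 kcal/mol, is outside the margin.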